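Given `CO[CH:1]1C[N:2](C)C1>>CO[C-:1]1C[NH+:2](C)C1`, with N2-H1 to be made and C1-H1 to be broken, what is the barrier of this step in two kinds of calculation on one set of geometries, where does the step stand in its class, and what allowance belongs to a next step of that class? A class here gathers steps in which the same bonds change; in this step a hydrogen-nitrogen bond forms and a carbon-hydrogen bond breaks; its fellow members are steps that start from one molecule, from two public data sets, recomputed here. In the steps of one class the same bonds change and the same ones share an atom; the members have at most 9 non-hydrogen atoms. The reactant `CO[CH:1]1C[N:2](C)C1` is a neutral molecule built on a four-membered ring of three carbons and one nitrogen. C1 and N2 share no bond: each of the two methylene carbons of the ring is bonded to both of them. C1 carries a methoxy group, attached through its oxygen, and H1, its one hydrogen. N2 carries a methyl group and has three bonds, all to carbon. Neither reacting atom bears a formal charge as drawn. In the product `CO[C-:1]1C[NH+:2](C)C1`, N2 has four bonds, the new one being to the former H1, and a formal positive charge; C1 has three bonds, no hydrogen and a formal negative charge. On geometries from B3LYP-D3(BJ)/def2-SVP throughout: electronic energies in the gas phase, with barriers from the minimum at the reactant end of the path. This step's barrier is 79.0 kcal/mol at B3LYP-D3(BJ)/def2-SVP and 78.3 kcal/mol at ωB97M-V/def2-TZVP: it moves by -0.7 kcal/mol. The class's own record, 223 steps computed alike: a median move of -0.8 kcal/mol, eight of ten from -2.2 kcal/mol to +1.9 kcal/mol: this step lies inside that span. Here the allowance outweighs the class's median move, -0.8 kcal/mol; the barrier at ωB97M-V/def2-TZVP of a next step computed alike is estimated by its barrier at B3LYP-D3(BJ)/def2-SVP with the class's median added, give or take 2.7 kcal/mol: of the steps counted, eight of ten or more bear that out. This step's own barriers, 79.0 kcal/mol at B3LYP-D3(BJ)/def2-SVP and 78.3 kcal/mol at ωB97M-V/def2-TZVP, differ by 0.7 kcal/mol; with the median added the sum reads 78.2 kcal/mol and misses by 0.1 kcal/mol: within the allowance. This step is one of the 223 steps counted.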